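`O/N=[C:4](\O)[C:6]#[N:9]`

Take the carbon C4 in `O/N=[C:4](\O)[C:6]#[N:9]>>O/N=[C:4](\O)[N+:9]#[C-:6]`: you see that it carries a hydroxy group, a double bond to a nitrogen bearing a second hydroxy group, and a cyano group. A carbon-nitrogen bond forms and a carbon-carbon bond breaks: this pattern the step shares with the other members of its class, steps that start from one molecule, all from two public data sets, all recomputed alike. The sorting looks at the changing bonds and at which of them share an atom, at nothing beyond in the molecule; the members hold up to 10 non-hydrogen atoms.

Now to your own molecule. How many non-hydrogen atoms does it hold? Six: two carbons, two nitrogens and two oxygens, and its two hydrogens sit one on each oxygen. The reactant carries no formal charge. Which atoms react? Three of them: C4, C6 and N9. C6 is the cyano carbon, bonded to C4 on one side and to N9 by a triple bond on the other, and N9 stands at the end of the molecule.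

What has to happen to reach the product? C4-C6 breaks and C4-N9 forms, so the two-atom unit of C6 and N9 ends up attached to C4 through its nitrogen. At the saddle point, the reacting atoms C4, C6 and N9 form a ring of three atoms. And what is new in the product? You find the C4-N9 bond, an isocyano group on C4, a formal positive charge on N9, and a formal negative charge on C6, which now stands at the end of the molecule.

The geometries come from B3LYP-D3(BJ)/def2-SVP; the barriers, electronic energies in the gas phase, count from the minimum at the reactant end of the path. 52.4 kcal/mol at M06-2X/def2-TZVP, 52.0 kcal/mol at ωB97M-V/def2-TZVP: this step's barrier moves by -0.4 kcal/mol between the two. That move has a median of -0.6 kcal/mol in its class (297 steps computed alike) and runs from -1.4 kcal/mol to +2.3 kcal/mol in eight of ten: this step lies inside that span. Here the allowance outweighs the class's median move, -0.6 kcal/mol; take the barrier at M06-2X/def2-TZVP of a next step computed alike and add the median of its class; the barrier at ωB97M-V/def2-TZVP should lie within 2.9 kcal/mol of that: the sum lay that near in eight of ten or more of the steps counted. If nothing is added, this step's barrier at M06-2X/def2-TZVP is 0.4 kcal/mol off the one at ωB97M-V/def2-TZVP; once the median is added the distance is 0.2 kcal/mol (the sum: 51.8 kcal/mol): within the allowance. The 297 steps counted include this step.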